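The forecaster thought at once of a cage that should fall apart. Here is the step as drawn: `C[C@@:8]12[N:6]=[N:4][C@@H:1]([N:7]=[N:5]1)[C:3](CO)=[C:11]2C>>C[c:8]1[n:6][n:4][cH:1][c:3](CO)[c:11]1C.[N:7]#[N:5]`. The step drawn here, read from left to right, is a retro-Diels-Alder loss of dinitrogen from the bicyclic adduct of an azine and an alkyne.

A chemist would start by ticking off the atoms on the left side. C8 and C1 are the two bridgeheads of the cage, and three bridges join them. One bridge is N6 and N4, with a double bond between them. N6 is bonded to C8 and N4 to C1. The second bridge is N5 and N7, also with a double bond between them. N5 is bonded to C8 and N7 to C1. The third bridge is C11 and C3, with a carbon-carbon double bond. C11 is bonded to C8 and C3 to C1. C8 carries a methyl group and C1 a hydrogen. C3 carries the hydroxymethyl group and C11 a methyl group. On the right side the N5 and N7 bridge has gone off as dinitrogen. The other two bridges remain in one ring with C8 and C1, and the ring reads C8, N6, N4, C1, C3, C11. Two bonds must break for that, C8-N5 and N7-C1.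

The forecaster reasoned that the ring left behind would come out aromatic. It argued that the leaving pair would tighten into the triple bond of dinitrogen. To the forecaster the driving force looked enormous. A step with that much to give should have an early transition state, looking much like the reactant. The forecaster concluded that the barrier should be low. The two breaking bonds should be only modestly stretched at that point. The forecaster reasoned that the methyl group on C8 would help that carbon carry positive character. C8-N5 should therefore stretch a little beyond N7-C1.

Now to the calculation, beginning with the two bridgehead bonds. The optimised reactant has C8-N5 at 1.53 Å at the reactant end of the path. Then comes C8-N5 at 1.69 Å at the transition state. The forecast of 2.02 Å for C8-N5 turned out 0.33 Å too long. The other bridgehead bond starts from N7-C1 at 1.51 Å at the reactant end of the path. Then comes N7-C1 at 1.67 Å at the transition state. The forecast of 1.96 Å for N7-C1 turned out 0.29 Å too long. Side by side, C8-N5 at the transition state, 1.69 Å, and N7-C1, 1.67 Å, are about the same.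

A length is one way to follow a bond, and the next question is how much of each bond remains at the top of the climb. The charges are IAO charges and the bond orders are of Wiberg's kind, in the IAO basis, at B3LYP-D3(BJ)/def2-SVP. The saddle point shows C8-N5 with a bond order of 0.69 at the transition state and N7-C1 with a bond order of 0.72. C8-N5 has made 23% of its change in bond order, and N7-C1 has made 22% of its change in bond order. On average the two breaking bonds stand at 23% of their change in bond order. The blind forecast that the transition state would be early holds: the saddle point is early. C8-N5 and N7-C1 are about equally far along at the transition state, with a synchronicity of 0.97 at the transition state. Along the path C8-N5 and N7-C1 change together, and along the path the bonds change in one stage.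

Now the leaving pair and the ring. The pair of nitrogens has N5-N7 with a bond order of 2.20 at the transition state. The two double bonds of the cage that stay in the ring show N4-N6 with a bond order of 1.82 and C11-C3 with a bond order of 1.66. At the C8 end of the ring the calculation has C8-N6 with a bond order of 1.03 and C8-C11 with a bond order of 1.06. At the C1 end it has C1-N4 with a bond order of 1.04 and C1-C3 with a bond order of 1.07.

That leaves the energy of the whole step and the height of the climb. The setting, unless another is named: electronic energy, M06-2X/def2-TZVP//B3LYP-D3(BJ)/def2-SVP, the gas phase, with a barrier measured from the reactant at its lowest located minimum. From cage to products the calculation has a reaction energy of -62.3 kcal/mol in electronic energy between the separate, relaxed molecules of the two sides at M06-2X/def2-TZVP//B3LYP-D3(BJ)/def2-SVP in the gas phase. The way over the saddle point has a barrier that comes to 3.1 kcal/mol in electronic energy above the reactant at its lowest located minimum at M06-2X/def2-TZVP//B3LYP-D3(BJ)/def2-SVP in the gas phase. The blind forecast of 10.0 kcal/mol for the barrier in electronic energy above the reactant at its lowest located minimum at M06-2X/def2-TZVP//B3LYP-D3(BJ)/def2-SVP in the gas phase turned out 6.9 kcal/mol too high.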